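`Oc1c(cc(/C=C/C(N[CH2:1][C:2](=[O:4])[NH:7][c:6]2c(ccc[cH:5]2)C(F)(F)F)=O)cc1)OC`

The part that moves here is C2-N7, the link between the carbonyl carbon C2 and the nitrogen N7, in this molecule: `Oc1c(cc(/C=C/C(N[CH2:1][C:2](=[O:4])[NH:7][c:6]2c(ccc[cH:5]2)C(F)(F)F)=O)cc1)OC`. The motion is a turn about the bond from carbon to nitrogen in an N-aryl amide. Start at C2: it carries O4 as its carbonyl oxygen and the methylene carbon C1 as its other neighbour. C1 leads on to another amide, whose acyl side runs through an alkene to a benzene ring bearing a methoxy group and a hydroxyl group on adjacent carbons. That whole arm hangs off C1. Now N7: it carries H7 and the ring carbon C6. C6 belongs to a benzene ring. One ring carbon beside C6 holds a trifluoromethyl group, and the other one beside it is C5, which holds a hydrogen. The neural network potential OrbMol v2 provided geometries and energies. The drawing fixes which atoms are bonded and leaves the shape open, and that gives several questions. Which group shares the side of O4 at each end of the motion? How far apart do C2 and N7 get at the top? Does N7 keep its three neighbours in one plane there? Do the carbonyl bond and the bond to C1 respond? Does the aryl ring stay still relative to the amide? What does the trip cost in energy, and do the two ends differ? Take the ends first. The side of O4 is held by C6 at the start and by H7 at the end. The dihedral angle O4-C2-N7-H7 reads 75° at the transition state, against about 180° at the start and about 5° at the end. At the transition state the dihedral angle O4-C2-N7-C6 comes to -60°; it is about 5° at the start and about -170° at the end. At the saddle point C6 and H7 straddle the carbonyl plane and lean toward O4. Now the bonds around the axis. C2-N7 is 1.37 Å at the start, 1.44 Å at the saddle point and 1.37 Å at the end. The sum of the three bond angles at N7 reads about 345° at the saddle point, against 360° at the start and 360° at the end. The neighbours of C2 give the next pair of readings. C2-O4 passes from 1.21 Å at the start to 1.20 Å at the saddle and to 1.21 Å at the end. At the start C2-C1 is 1.53 Å, at the saddle point 1.52 Å, at the end 1.53 Å. Last comes the aryl ring on N7. The twist about N7-C6 (zero when flat) goes from about 30° at the start to about 30° in the transition state and to about 50° at the end. A turn about N7-C6 comes with the motion. That leaves the energies. The zero is the starting minimum, with gas-phase electronic energy. The motion needs a climb of 13.5 kcal/mol to the saddle point. The path started from one initial conformer. End minus start comes to 0.9 kcal/mol, and the two count as level. OrbMol v2 imitates ωB97M-V/def2-TZVPD. A last caveat goes in the margin. Only one of the two ways over the top was calculated.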